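`FC(F)[C:8](=[CH2:2])[CH2:1][O:6][C:4]#[N:9]>>FC(F)[C:8]([CH2:2][N:9]=[C:4]=[O:6])=[CH2:1]`

N9-C2 has to form and O6-C1 has to break, and both do so in the same step, with the reacting atoms in a ring of six atoms at the transition state. The starting molecule is an allyl cyanate. Its allyl unit has three carbons: C2, a methylene end joined to C8 by a double bond; C8, the middle carbon; and C1, a methylene that carries O6. O6 is joined to C4, and C4 is joined to N9 by a triple bond, giving a cyano group on oxygen. C8 carries a difluoromethyl group. In the same step, C1-C8 rises to a double bond, C8-C2 drops to a single bond, C4-O6 rises to a double bond, and N9-C4 drops to a double bond. The product is an allyl isocyanate: C2 now bears the nitrogen, C1 is a methylene end of the new double bond, and N9, C4 and O6 make up the isocyanate group.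

34 reactions that we have computed ourselves make up a card (the numbers of one class's reactions, counted together) of this reaction's class: each is, as drawn, a [3,3]-sigmatropic rearrangement of an allylic cyanate or thiocyanate to an isocyanate or isothiocyanate; without exception they start from an allyl cyanate. Among the card's reactions the group on the middle allyl carbon of the cyanate changes; that is all in which they differ as drawn. A barrier counts from the minimum at the reactant end of the path; all energies are electronic, at ωB97M-V/def2-TZVP//B3LYP-D3(BJ)/def2-SVP in the gas phase. With 20.0 kcal/mol as their median, eight of ten of the card's barriers fall between 18.8 kcal/mol and 23.4 kcal/mol. As an estimate for a member left out, the median of the others has a mean absolute error of 1.3 kcal/mol; for 79% of the members it lies within two kcal/mol. The estimate for this reaction is 20.1 kcal/mol: the median of the members beside it. This reaction's calculated barrier is 19.6 kcal/mol. This reaction's barrier falls inside the span of eight of ten of the card's barriers. By 0.5 kcal/mol the estimate is too high: a miss smaller than the card's mean error, 1.3 kcal/mol. At the saddle point, for N9-C2 the card's middle eight tenths run from 2.33 Å to 2.44 Å, the card's estimate is 2.41 Å, the calculated length 2.38 Å; for O6-C1 the card's middle eight tenths run from 1.97 Å to 2.07 Å, the card's estimate is 2.02 Å, the calculated length 1.99 Å.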